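Let us begin with what the forecaster has in front of it. It sees the two drawn molecules, the product, the list of bonds that change, and the level and medium of the question. It sees no energy, no length and no bond order from the calculation. We put the same drawings on the board: partner A is `CC[CH:3]=[N+:6]=[N-:7]`, which bears C3, N6 and N7, and partner B is `COC(=O)[C:5]#[C:4]C(F)(F)F`, which bears C4 and C5. In the product, `CC[C@@H:3]1[N:6]=[N:7][C:5](C(=O)OC)=[C:4]1C(F)(F)F`, these five labelled atoms make up a ring. C3 carries the ethyl group and one hydrogen, C4 carries the trifluoromethyl group, and C5 carries the ester group. Two new bonds are needed: C3-C4 forms and N7-C5 forms. At the saddle point the reacting atoms form a ring of five atoms.

Now the reasoning from the drawings alone. The forecaster reasoned that C3 is the nucleophilic end of its molecule. It reasoned that the ester group and the trifluoromethyl group pull electron density from the triple bond, so that the alkyne should accept electrons readily. The forecaster argued that this pairing should bring the barrier down compared with an alkyne lacking such groups. The forecaster thought that the contact between C3 and C4 would carry the main share of the stabilising overlap. From this it expected C3-C4 to be the shorter of the two new contacts at the saddle point, and it expected N7-C5 to be the longer one. The forecaster judged that the reaction should release a great deal of energy, since two new single bonds would be made. With that and its guessed barrier the forecaster concluded that the saddle point should come early, and that both new contacts would still be long there.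

We turn to the geometry. The optimised saddle point has C3-C4 at 2.23 Å at the transition state. On this carbon-carbon contact, the forecast of 2.20 Å for C3-C4 is 0.03 Å shorter than the calculated value and counts as a hit. The other contact, from the outer nitrogen to the carbon next to the ester group, appears with N7-C5 at 2.52 Å. The forecast of 2.70 Å for N7-C5 is 0.18 Å longer than the calculated value. For scale we write the ends of the path beside them: the ring as finally closed has C3-C4 at 1.50 Å at the product end of the path and N7-C5 at 1.44 Å.

Lengths are one way to look at this point on the path, and the electrons between the atoms are another. A word on terms before we go on: by bond order is meant the Wiberg bond order in the IAO basis, by charge the IAO charge, at B3LYP-D3(BJ)/def2-SVP. In the calculation C3-C4 has made 28% of its change in bond order at the transition state, and N7-C5 has made 14% of its change in bond order. We write one further line under these two on the board: on average the two forming bonds stand at 21% of their change in bond order. Where the saddle point lies on the path is the next question, and here the blind forecast that the transition state would be early holds: the transition state is early.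

What flows between the two molecules at that point? Computed charges say that partner A has given up 0.24 e of charge at the transition state, and partner B has taken up 0.24 e of charge at the transition state.

That leaves the energies, and we fix the convention before any value goes on the board: what follows is electronic energy at ωB97X-D/def2-TZVP on geometries from B3LYP-D3(BJ)/def2-SVP in the gas phase wherever nothing else is named, with each barrier counted from the complex of the two partners. Between its two ends, the path has a reaction energy of -56.5 kcal/mol in electronic energy between the minima at the two ends of the path at ωB97X-D/def2-TZVP//B3LYP-D3(BJ)/def2-SVP in the gas phase. For the climb to the saddle point we obtain a barrier in electronic energy above the complex of the two partners at ωB97X-D/def2-TZVP//B3LYP-D3(BJ)/def2-SVP in the gas phase that comes to 8.8 kcal/mol. Set against that number, the blind forecast of 9.0 kcal/mol for the barrier in electronic energy above the complex of the two partners at ωB97X-D/def2-TZVP//B3LYP-D3(BJ)/def2-SVP in the gas phase lies 0.2 kcal/mol over the calculated value and counts as a hit.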